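`FC(F)(F)/[CH:5]=[CH:9]/[CH:2]=[CH2:7].[CH2:4]=[CH2:3]>>FC(F)(F)[C@H:5]1[CH:9]=[CH:2][CH2:7][CH2:4][CH2:3]1`

`F/[CH:5]=[CH:9]/[CH:2]=[CH2:7].[CH2:4]=[CH2:3]>>F[C@@H:5]1[CH:9]=[CH:2][CH2:7][CH2:4][CH2:3]1`

The pair shown is made of two reactions of a single class: from left to right as drawn, a Diels-Alder reaction each time.

The one change between the two reactions is the group on C5: the trifluoromethyl member carries a trifluoromethyl group there, and the fluoro member carries a fluorine atom. On the left-hand side of each reaction stand two molecules. One is an open chain of four carbons, linked in the order C5, C9, C2, C7, with the group on its end carbon C5. The other is ethylene, with its two carbons labelled C4 and C3. On the right-hand side stands one molecule, a ring of six carbons linked in the order C5, C9, C2, C7, C4, C3. The right-hand side has two bonds that the left-hand side lacks: C7-C4 forms and C5-C3 forms, and these two new bonds join the ends of the chain to the two ethylene carbons. C7-C2 drops to a single bond, C9-C5 drops to a single bond and C4-C3 drops to a single bond, while C2-C9 rises to a double bond. In both members and on both sides, the group is attached directly to C5, and C5 is itself an atom whose bonds change. On the right-hand side, that carbon is a ring atom bonded to C3 and C9.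

What is compared throughout is the reaction energy at B3LYP-D3(BJ)/def2-SVP in the gas phase; lower means more negative or less positive, and a lower member is named only where the two differ by more than 1.0 kcal/mol; the four numbers rest on the structures optimised at B3LYP-D3(BJ)/def2-SVP, on which the harmonic frequencies are computed at the same level; right-hand side less left-hand side, taken between the separate, relaxed molecules of the two sides: that is either member's reaction energy; the conditions behind a free energy are an ideal gas at 1 atm for each molecule, and 298.15 K; both reactions join two molecules into one; the entropy lost with the free motion of two molecules enters only the free energy, with a plus sign.

The reaction energies in electronic energy are -50.3 kcal/mol (the trifluoromethyl member) and -48.7 kcal/mol (the fluoro member); the difference comes to 1.6 kcal/mol, and the lower value belongs to the trifluoromethyl member.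

In free energy the trifluoromethyl member shows a reaction energy of -31.5 kcal/mol, the fluoro member one of -30.5 kcal/mol; with a difference of 1.0 kcal/mol no lower member is named.

The fluoro member's reaction energy less the trifluoromethyl member's equals the energy of an exchange on paper, in which the fluoro member's reaction runs forwards and the trifluoromethyl member's backwards.

The step from electronic energy to free energy changes the reaction energy of the trifluoromethyl member by +18.8 kcal/mol and that of the fluoro member by +18.2 kcal/mol; the difference between the two changes by 0.6 kcal/mol, from +1.6 kcal/mol to +1.0 kcal/mol.

In this class, where 3,577 pairs of 3,821 reactions are counted, this change of the kind of energy shifts a reaction energy by 18.9 kcal/mol and the difference within a pair by 0.4 kcal/mol, median sizes; in eight pairs out of ten the difference changes by at most 0.8 kcal/mol; for the 2,301 pairs that can be ranked in electronic energy, the ranking in free energy is the same in 2,071, reversed in none and too close to call in 230; this pair was itself counted.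

If the pair is a new one of this class, take the difference as it stands in electronic energy and use that value in free energy: eight pairs out of ten stay within 0.8 kcal/mol; the ranking is kept in 2,071 of 2,301 ranked pairs; one reaction energy alone shifts by 18.9 kcal/mol in the median, at least double the 0.4 kcal/mol of a difference; the accuracy of the harmonic treatment is not what these counts test.

Held against that rule, this pair's difference changes by 0.6 kcal/mol, within the rule's 0.8 kcal/mol; in electronic energy the lower reaction energy belongs to the trifluoromethyl member; in free energy the call is too close.

How often such an estimate holds was counted on some computed cases of the class; for further cases it may hold less often.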